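All four paths start from the same two molecules, the diene `Br/[CH:7]=[CH:5]/[CH:4]=[CH2:9]` and the aldehyde `Brc1ccc(C[CH:3]=[O:6])cc1`. Bromine sits on C7 at one end of the diene, and C9 is the methylene end at the other. In the aldehyde, C3 is the carbonyl carbon and O6 its oxygen. Whichever way the two molecules meet, two new bonds form, and at the transition state the reacting atoms form a ring of six atoms. On every path C3-O6 drops to a single bond, C5-C7 drops to a single bond, C9-C4 drops to a single bond, and C4-C5 rises to a double bond.

The fork lies in which ends join. In the meta pairing, drawn as `Br/[CH:7]=[CH:5]/[CH:4]=[CH2:9].Brc1ccc(C[CH:3]=[O:6])cc1>>Brc1ccc(C[C@H:3]2[CH2:9][CH:4]=[CH:5][C@@H:7](Br)[O:6]2)cc1`, C9-C3 and C7-O6 are the new bonds. In the ortho pairing, drawn as `Br/[CH:7]=[CH:5]/[CH:4]=[CH2:9].Brc1ccc(C[CH:3]=[O:6])cc1>>Brc1ccc(C[C@@H:3]2[C@H:7](Br)[CH:5]=[CH:4][CH2:9][O:6]2)cc1`, C7-C3 and C9-O6 are the new bonds. Each pairing then comes in two forms, endo and exo, with products of different configuration: `Brc1ccc(C[C@H]2CC=C[C@@H](Br)O2)cc1` from endo meta, `Brc1ccc(C[C@H]2OCC=C[C@H]2Br)cc1` from endo ortho, `Brc1ccc(C[C@H]2OCC=C[C@@H]2Br)cc1` from exo ortho and `Brc1ccc(C[C@@H]2CC=C[C@@H](Br)O2)cc1` from exo meta. For the questions below, by bond order is meant the Wiberg bond order in the IAO basis, at B3LYP-D3(BJ)/def2-SVP. How long are the new bonds at each saddle point, and how far has each come? How high does each saddle point stand, and do the four separate?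

Take the endo meta path. The optimised structure has 1.92 Å for C9-C3 and 2.16 Å for C7-O6 at the transition state of the endo meta path. As for progress, C9-C3 has covered 54% of the way to its product bond order, and C7-O6 has covered 25% of the way to its product bond order.

The endo ortho path comes next. Its saddle point shows 2.08 Å for C7-C3 and 1.99 Å for C9-O6 at the transition state of the endo ortho path. Here C7-C3 has covered 46% of the way to its product bond order, and C9-O6 has covered 39% of the way to its product bond order.

Then the exo ortho path. The computed structure has 2.10 Å for C7-C3 and 1.99 Å for C9-O6 at the transition state of the exo ortho path. In this structure C7-C3 has covered 45% of the way to its product bond order, and C9-O6 has covered 39% of the way to its product bond order.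

The exo meta path remains. Its saddle point shows 2.00 Å for C9-C3 and 2.07 Å for C7-O6 at the transition state of the exo meta path. Here too the progress can be read off: C9-C3 has covered 50% of the way to its product bond order, and C7-O6 has covered 30% of the way to its product bond order.

How high do these four saddle points stand above the common zero of the two starting molecules? Unless the sentence names something else, read every energy as electronic energy at ωB97M-V/def2-TZVP on geometries from B3LYP-D3(BJ)/def2-SVP in the gas phase and every barrier as measured from the separated molecules. In the calculation, in rising order of the barrier in electronic energy above the separated molecules at ωB97M-V/def2-TZVP//B3LYP-D3(BJ)/def2-SVP in the gas phase: the endo meta path, 22.2 kcal/mol, and the endo ortho path, 22.6 kcal/mol, and the exo meta path, 22.9 kcal/mol, and the exo ortho path, 23.2 kcal/mol, about the same. Between the two endo paths, the barrier in electronic energy above the separated molecules at ωB97M-V/def2-TZVP//B3LYP-D3(BJ)/def2-SVP in the gas phase of the endo meta path and that of the endo ortho path lie 0.4 kcal/mol apart, which counts as about the same. On that endo pair, the endo meta path and the endo ortho path lie too close to name a winner. Between the two meta paths, the barrier in electronic energy above the separated molecules at ωB97M-V/def2-TZVP//B3LYP-D3(BJ)/def2-SVP in the gas phase of the exo meta path and that of the endo meta path lie 0.7 kcal/mol apart, which counts as about the same. Overall there is a range of 1.0 kcal/mol between the lowest and the highest value of the barrier in electronic energy above the separated molecules at ωB97M-V/def2-TZVP//B3LYP-D3(BJ)/def2-SVP in the gas phase in the series.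

What distinguishes the saddle points themselves? Which new bond has come further on the meta paths? C9-C3 is further along than C7-O6 at the transition state of the endo meta path, and at the transition state of the exo meta path, C9-C3 is further along than C7-O6. Where does each saddle point stand between the starting molecules and the product? The transition state of the endo meta path is early, and the transition state of the endo ortho path is central. Of the exo pair, the transition state of the exo ortho path is central, and the transition state of the exo meta path is central.

Finally the two sides of each reaction can be set against each other. The calculation gives a reaction energy on the endo meta path of -32.3 kcal/mol in electronic energy between the separate, relaxed molecules of the two sides at ωB97M-V/def2-TZVP//B3LYP-D3(BJ)/def2-SVP in the gas phase. Beside it stands a reaction energy on the endo ortho path of -30.8 kcal/mol in electronic energy between the separate, relaxed molecules of the two sides at ωB97M-V/def2-TZVP//B3LYP-D3(BJ)/def2-SVP in the gas phase. Next comes a reaction energy on the exo ortho path of -31.6 kcal/mol in electronic energy between the separate, relaxed molecules of the two sides at ωB97M-V/def2-TZVP//B3LYP-D3(BJ)/def2-SVP in the gas phase. Then comes a reaction energy on the exo meta path of -34.9 kcal/mol in electronic energy between the separate, relaxed molecules of the two sides at ωB97M-V/def2-TZVP//B3LYP-D3(BJ)/def2-SVP in the gas phase.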